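`C[C:9]1(C)[C:5](=O)[O:7][C@@H:2]1c1ccncc1`

C9-C5 and C2-O7 are the two bonds that must break in `C[C:9]1(C)[C:5](=O)[O:7][C@@H:2]1c1ccncc1>>C[C:9](C)=[CH:2]c1ccncc1.O=[C:5]=[O:7]`. The step drawn here, read from left to right, is a loss of carbon dioxide from a beta-lactone ([2+2] cycloreversion to an alkene).

The reactant `C[C:9]1(C)[C:5](=O)[O:7][C@@H:2]1c1ccncc1` is a four-membered lactone whose ring atoms are C2, O7, C5 and C9. C5 is the carbonyl carbon, with a double bond to an oxygen outside the ring and single bonds to O7 and C9. C9 carries two methyl groups and no hydrogen. C2 carries one hydrogen and a pyridine ring, attached through the ring carbon opposite the pyridine nitrogen, and it is a stereocentre as drawn. Cleavage of C9-C5 separates the carbonyl carbon from the dimethyl-substituted carbon, and cleavage of C2-O7 separates the ring oxygen from the carbon that bears the pyridine ring. C9-C2 rises to a double bond. O7-C5 also rises to a double bond. The products are `C[C:9](C)=[CH:2]c1ccncc1`, a trisubstituted alkene in which C2 is no longer a stereocentre, and `O=[C:5]=[O:7]`, carbon dioxide, whose carbon C5 has double bonds to O7 and to the former carbonyl oxygen.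

Every barrier here is an electronic energy at B3LYP-D3(BJ)/def2-SVP; the zero of every barrier is the reactant at its lowest located minimum; the structures are the gas-phase ones throughout, and a solvent model is laid on them in single-point calculations. The barrier of this step is 39.3 kcal/mol in the gas phase, 37.8 kcal/mol in a conductor-like polarizable continuum model of toluene, and the shift is -1.5 kcal/mol. Across the 172 steps counted in this class, the median of the shifts is -2.1 kcal/mol, and -3.5 kcal/mol to -0.3 kcal/mol is the span of eight in ten; this step is one of the counted; it lies within that span. When a further step of the class is taken up, to get the barrier in the conductor-like model of toluene, take 2.1 kcal/mol off the one in the gas phase, the margin being 1.8 kcal/mol, the farthest that the span runs from its median; the margin is as wide as the shift scatters in the class and says nothing of a model's accuracy; the margin of this class is larger than half of its median shift (1.8 kcal/mol against 2.1 kcal/mol): in eight of ten counted steps the barrier shifts the same way, by -3.5 kcal/mol at one end and -0.3 kcal/mol at the other. This step's barrier by the rule is 39.3 kcal/mol less 2.1 kcal/mol, which is 37.2 kcal/mol, while the conductor-like model of toluene gives 37.8 kcal/mol, a distance of 0.6 kcal/mol, inside the margin; the barrier in the gas phase, left as it is, lies 1.5 kcal/mol from the value computed in the conductor-like model of toluene.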